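`CCC(=O)c1ccc(-[c:4]2[n:6][n:7][n:3](C)[n:9]2)cc1`

In the left-hand structure a benzene ring sits on C4 of the tetrazole and a methyl group sits on N3: `CCC(=O)c1ccc(-[c:4]2[n:6][n:7][n:3](C)[n:9]2)cc1>>CCC(=O)c1ccc([C:4]#[N+:9][N-:3]C)cc1.[N:6]#[N:7]`. As drawn, from left to right, this step is a loss of dinitrogen from a 2-substituted tetrazole to a nitrile imine. The tetrazole is a five-membered ring of one carbon and four nitrogens. Going round it from C4, the ring atoms run N6, N7, N3, N9 and back to C4. C4 bears no hydrogen, and its third neighbour is a carbon of the benzene ring. That benzene ring carries, para to the tetrazole, a propanoyl group: a ketone carbonyl bearing an ethyl group. N6, N7 and N9 carry no substituent, which leaves N3 as the one ring nitrogen with a group on it. The tetrazole is drawn with no formal charges. On the product side, two ring bonds are gone: C4-N6 breaks and N3-N7 breaks. These two bonds share no atom, and they stand on either side of N7-N6. Cut out of the ring, N6 and N7 leave as one molecule, dinitrogen, drawn with a triple bond between them. No new bond joins atoms that were apart in the tetrazole: every bonded pair in the products was already a bonded pair in the ring. What remains of the ring is an open chain of C4, N9 and N3. C4-N9 is drawn there as a triple bond, and a single bond joins N9 to N3. N9 carries a formal positive charge and N3 a formal negative charge. The energies are electronic, in the gas phase; reaction energies are differences between the separate, relaxed molecules of the two sides; one set of geometries, optimised at B3LYP-D3(BJ)/def2-SVP, serves both levels. This step's reaction energy reads 23.9 kcal/mol at B3LYP/def2-SVP and 28.0 kcal/mol at B3LYP-D3(BJ)/def2-SVP: the reaction energy shifts by +4.1 kcal/mol. For this class (274 counted steps), the median shift is +3.6 kcal/mol and eight of ten fall between +2.9 kcal/mol and +4.3 kcal/mol; among those counted, this step lies inside that span. For a further step in this class, the estimate of the reaction energy at B3LYP-D3(BJ)/def2-SVP is the value at B3LYP/def2-SVP plus 3.6 kcal/mol, allowing 0.7 kcal/mol, that span's farthest reach from its median; what the margin covers is the shift's spread among the counted steps, not the error of either level. Applied to this step, the rule turns 23.9 kcal/mol into 27.5 kcal/mol (plus 3.6 kcal/mol), against 28.0 kcal/mol at B3LYP-D3(BJ)/def2-SVP, a gap of 0.5 kcal/mol, inside the margin.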